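The step as drawn runs `Fc1ccc([C@@H:8]2[CH2:5][CH:1]=[N:9]2)cc1>>Fc1ccc(/[CH:8]=[N:9]\[CH:1]=[CH2:5])cc1`. A fluorophenyl group sits on C8, the one ring carbon that carries anything besides hydrogen, and C8 is bonded to N9 and to the methylene carbon C5. C1 bears a single hydrogen and is joined to C5 and, by a double bond, to N9. The ring as drawn has four atoms. As drawn, from left to right, this step is a four-electron ring opening of a 1-azetine.

Laying the two sides next to each other settles what has to change. C5-C8 breaks. C5-C1 rises to a double bond, N9-C8 rises to a double bond, and C1-N9 drops to a single bond. The chain C8, N9, C1, C5 stays linked on both sides of the arrow. That list says nothing yet about the path, so what has to be known? How stretched is the breaking bond at the saddle point? Where do the other three bonds stand at that moment? Does charge gather at either end of the breaking bond? And what does the passage cost?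

Start with the distance. The optimised structures show a C5-C8 distance of 1.57 Å at the reactant end of the path and a C5-C8 distance of 2.17 Å at the transition state. A distance is one measure, and the electrons offer another. By bond order is meant the Wiberg bond order in the IAO basis, by charge the IAO charge, at B3LYP-D3(BJ)/def2-SVP. The breaking bond has a C5-C8 bond order of 0.53 at the transition state, and C5-C8 has made 47% of its change in bond order. What of the other three bonds? The saddle point shows a C5-C1 bond order of 1.32, an N9-C8 bond order of 1.30 and a C1-N9 bond order of 1.61. Where between reactant and product does this structure lie? The saddle point is central. Is there any halt on the way? The path has a single stage.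

Next, the charges at the two ends of the breaking bond, each read beside its starting value. In the calculation, C5 carries a charge of -0.29 e on C5 at the reactant end of the path and a charge of -0.35 e on C5 at the transition state. Its old partner C8 has a charge of 0.01 e on C8 at the reactant end of the path and a charge of 0.06 e on C8 at the transition state.

That leaves the cost of the passage. Unless something else is named, an energy here is an enthalpy at ωB97M-V/def2-TZVP on geometries from B3LYP-D3(BJ)/def2-SVP in the gas phase, and a barrier is counted from the reactant at its lowest located minimum. Reaching this saddle point takes a barrier in enthalpy above the reactant at its lowest located minimum at ωB97M-V/def2-TZVP//B3LYP-D3(BJ)/def2-SVP in the gas phase that comes to 37.5 kcal/mol. And where does the step end? The open chain comes out with a reaction energy in enthalpy between the separate, relaxed molecules of the two sides at ωB97M-V/def2-TZVP//B3LYP-D3(BJ)/def2-SVP in the gas phase that comes to -3.6 kcal/mol.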